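`CCC(=O)C(C)(C)[c:5]1[n:6][s:1][c:7](=O)[o:8]1>>CCC(=O)C(C)(C)[C:5]#[N+:6][S-:1].O=[C:7]=[O:8]`

`CC(C)(C1CCC1)[c:5]1[n:6][s:1][c:7](=O)[o:8]1>>CC(C)(C1CCC1)[C:5]#[N+:6][S-:1].O=[C:7]=[O:8]`

As drawn, from left to right, either reaction is a loss of carbon dioxide from a 1,3,4-oxathiazol-2-one to a nitrile sulfide.

Both members start from the same five-membered ring, and that ring is where the chemistry happens. Going round it, C5 is bonded to N6, N6 to S1, S1 to C7, C7 to O8, and O8 back to C5. C7 also carries a carbonyl oxygen outside the ring, and C5 carries a carbon with two methyl groups on it. The same two bonds break in both reactions, C5-O8 and S1-C7, and no new bond forms between atoms that were apart. C7-O8 rises to a double bond. C5-N6 is drawn as a triple bond in the product. N6 and S1 stay bonded, with a formal plus charge on N6 and a formal minus charge on S1. The ring opens into two molecules: carbon dioxide, built from C7, O8 and the carbonyl oxygen, and a chain ending in C5, N6 and S1. One group is changed. The dimethyl carbon bears a propanoyl group in the propanoyl member, bonded through its ketone carbon, and a four-membered carbon ring in the cyclobutyl member, bonded through one ring carbon. That group sits one carbon away from C5, and none of its own bonds break.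

The zero of both barriers is the reactant at its lowest located minimum; electronic energy and the gas phase hold for every barrier here; one set of geometries, from B3LYP-D3(BJ)/def2-SVP, serves both levels; a gap is called only where it is larger than 1.0 kcal/mol.

The propanoyl member's barrier stands at 31.9 kcal/mol and the cyclobutyl member's at 31.1 kcal/mol at B3LYP-D3(BJ)/def2-SVP; with 0.8 kcal/mol between the two, the barriers are too close to call.

For the propanoyl member the barrier at B3LYP-D3(BJ)/def2-TZVP is 31.0 kcal/mol, for the cyclobutyl member it is 29.7 kcal/mol; between the two lies a gap of 1.3 kcal/mol, the cyclobutyl member being the lower.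

The propanoyl member's barrier moves by -0.9 kcal/mol from B3LYP-D3(BJ)/def2-SVP to B3LYP-D3(BJ)/def2-TZVP, the cyclobutyl member's by -1.4 kcal/mol; taken as the cyclobutyl member's barrier less the propanoyl member's, the gap is -0.8 kcal/mol at B3LYP-D3(BJ)/def2-SVP and -1.3 kcal/mol at B3LYP-D3(BJ)/def2-TZVP, a move of 0.5 kcal/mol.

For the 189 pairs counted in this class, which 157 reactions make up, the same change of level moves a barrier by 0.6 kcal/mol in the median and a pair's gap by 0.2 kcal/mol, sizes without sign; eight of ten gaps move by 0.4 kcal/mol or less; of the 73 pairs whose gap is called at B3LYP-D3(BJ)/def2-SVP, the order is kept at B3LYP-D3(BJ)/def2-TZVP by 72, turned round by none and too close to call for 1; this pair is among those counted.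

If a further pair of this class is in question, carry the gap over from B3LYP-D3(BJ)/def2-SVP to B3LYP-D3(BJ)/def2-TZVP unchanged and allow 0.4 kcal/mol, which covers eight cases of ten; a barrier by itself moves by 0.6 kcal/mol in the median, at least twice as far as a gap (0.2 kcal/mol); these numbers are on the change of level alone, not on how true either level is.

The gap of this pair moves by 0.5 kcal/mol, which lies beyond the 0.4 kcal/mol of eight in ten; and an order that cannot be called at B3LYP-D3(BJ)/def2-SVP is called at B3LYP-D3(BJ)/def2-TZVP: the lower barrier is the cyclobutyl member's.

How often such an estimate holds was counted on some computed cases of the class; for further cases it may hold less often.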